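`C[c:11]1[n:8][n:5][cH:9][n:10][n:6]1.C[CH:4]=[CH2:3]>>C[C@:11]12[N:8]=[N:5][C@H:9]([N:10]=[N:6]1)[CH2:3][C@@H:4]2C`

`C[c:11]1[n:8][n:5][cH:9][n:10][n:6]1.CO[CH:4]=[CH2:3]>>CO[C@H:4]1[C@:11]2(C)[N:8]=[N:5][C@@H:9]([N:10]=[N:6]2)[CH2:3]1`

The two reactions shown share their class: either one, taken from left to right as drawn, is a Diels-Alder reaction of an azine with an alkene or allene.

In the methyl member and the methoxy member alike, the left-hand side holds the same azine, a six-membered ring of four nitrogen atoms and two carbon atoms, with a methyl group on one of the carbons. The ring runs C11, N8, N5, C9, N10, N6; C11 carries that methyl group and C9 a hydrogen. Beside the azine stands an alkene with the double bond C4-C3, and C3 is a methylene end. The right-hand side of each reaction holds one bicyclic molecule. Two bonds form in both reactions: C11-C4 and C9-C3. C4-C3 drops to a single bond, as do C11-N6, C11-N8, N5-C9 and N10-C9. N6-N10 and N8-N5 rise to double bonds. C11 and C9 are now bridgeheads, linked by three bridges of two atoms each: N8-N5, N6-N10 and C4-C3. The one group that is changed stands on C4: a methyl group in the methyl member, and a methoxy group, bound through its oxygen, in the methoxy member. On both sides of each reaction this group sits directly on C4, an atom whose bonds change, and on the right-hand side C4 is bonded to C11 and C3.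

The structures of reactants and products were optimised once, at B3LYP-D3(BJ)/def2-SVP, and both levels use them; only the level changes; the reaction energies stay electronic and in the gas phase; one definition serves both members: right-hand side less left-hand side, taken between the separate, relaxed molecules of the two sides; two reaction energies within 1.0 kcal/mol of each other are too close to call; otherwise the more negative one is named as the lower.

At B3LYP-D3(BJ)/def2-SVP the reaction energy of the methyl member is -22.6 kcal/mol and that of the methoxy member -17.0 kcal/mol; the methyl member's reaction energy is the lower of the two, by 5.6 kcal/mol.

Taken at B3LYP-D3(BJ)/def2-TZVP, the reaction energy is -17.6 kcal/mol in the methyl member's case and -12.0 kcal/mol in the methoxy member's: a difference of 5.6 kcal/mol, and the methyl member lies lower.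

Run the methoxy member's reaction forwards and the methyl member's backwards, on paper: the energy of that exchange is the methoxy member's reaction energy less the methyl member's.

On going from B3LYP-D3(BJ)/def2-SVP to B3LYP-D3(BJ)/def2-TZVP the reaction energy of the methyl member shifts by +5.0 kcal/mol, the one of the methoxy member by +5.0 kcal/mol; the difference is +5.6 kcal/mol both times: unchanged to the tenth.

From 277 reactions of this class 319 pairs were formed and counted: a pair's difference changes by a median of 0.6 kcal/mol, against 5.9 kcal/mol for a reaction energy alone, both as sizes; in eight pairs out of ten the change is 1.2 kcal/mol or less; for the 233 pairs that can be ranked at B3LYP-D3(BJ)/def2-SVP, the ranking at B3LYP-D3(BJ)/def2-TZVP is the same in 206, reversed in none and too close to call in 27; this pair was itself counted for the class.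

For a pair of the class that was not counted, carry the difference at B3LYP-D3(BJ)/def2-SVP over unchanged; eight times out of ten the difference at B3LYP-D3(BJ)/def2-TZVP lies within 1.2 kcal/mol of that; of the 233 ranked pairs the ranking survives in 206; one reaction energy alone shifts by 5.9 kcal/mol in the median, at least double the 0.6 kcal/mol of a difference; what is measured is the change of level, not the error of either level.

In this pair the difference is the same to the tenth at both settings, within the rule's 1.2 kcal/mol; at B3LYP-D3(BJ)/def2-SVP as at B3LYP-D3(BJ)/def2-TZVP, the lower reaction energy belongs to the methyl member.

How often such an estimate holds was counted on some computed cases of the class; for further cases it may hold less often.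

On the same geometries the more reliable ωB97M-V/def2-TZVP gives reaction energies of -25.9 kcal/mol for the methyl member and -20.7 kcal/mol for the methoxy member.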